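`CCC/[C:4](C)=[S+:8]/[O-:5].COC(=O)[CH:7]=[CH2:2]`

For C4-C2 and O5-C7 to be made in `CCC/[C:4](C)=[S+:8]/[O-:5].COC(=O)[CH:7]=[CH2:2]>>CCC[C@:4]1(C)[S:8][O:5][C@H:7](C(=O)OC)[CH2:2]1`, how high is the barrier of the step, how far is that barrier corrected, and what margin is to be kept on a further step of the class?

The step drawn here, read from left to right, is a 1,3-dipolar cycloaddition of a sulfine (a thiocarbonyl oxide) to an alkene. This sulfine has two forms, and this step starts from the one with the larger group on carbon across from the oxygen; its barrier and reaction energy count from that form alone.

The sulfine `CCC/[C:4](C)=[S+:8]/[O-:5]` carries a methyl group and a propyl group on C4, which is doubly bonded to S8; S8 bears the formal positive charge and is bonded to O5, which bears the formal negative charge. The alkene `[CH2:2]=[CH:7]C(=O)OC` has a methylene end, C2, and a second carbon, C7, which bears one hydrogen and the methoxycarbonyl group. C4-C2 forms between the sulfine carbon and the methylene end. O5-C7 forms between the sulfine oxygen and the carbon with the methoxycarbonyl group. C4-S8 drops to a single bond, and C2-C7 drops to a single bond. The product `CCC[C@@:4]1(C)[CH2:2][C@@H:7](C(=O)OC)[O:5][S:8]1` is an uncharged five-membered ring of C4, S8, O5, C7 and C2, in which C4 now bears methyl, propyl, S8 and C2, and C7 bears hydrogen, the methoxycarbonyl group, O5 and C2.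

In this class two molecules meet at the saddle point; its barriers here are measured from the separated molecules, at B3LYP-D3(BJ)/def2-SVP, gas phase, on that level's own geometries and harmonic frequencies. At absolute zero the vibrations still hold energy, the zero-point energy; its change up to the saddle point corrects the electronic barrier. This step has an electronic barrier of 8.0 kcal/mol; with zero-point energy it stands at 9.4 kcal/mol: a correction of +1.4 kcal/mol. 491 steps of the class are counted: their median correction is +1.5 kcal/mol, and four of five run from +1.3 kcal/mol to +1.8 kcal/mol; this step's correction lies inside that range. An estimate for a further step of the class: its electronic barrier and 1.5 kcal/mol on top, give or take 0.3 kcal/mol; at least four counted steps in five bear that out. On this step the rule predicts 9.5 kcal/mol, the calculation finds 9.4 kcal/mol, 0.1 kcal/mol away, inside the margin. A basis as small as def2-SVP describes oxidised sulfur poorly. B3LYP-D3(BJ)/def2-SVP puts this step's electronic barrier too low: on the same geometries ωB97M-V/def2-TZVP gives 19.1 kcal/mol.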